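`COCc1ccc(-[c:3]2[n:9][s:5][c:2](=O)[o:6]2)s1`

A thienyl ring bearing a methoxymethyl group sits on C3. In the ring, C3 is bonded to N9 and O6, S5 links N9 to C2, and C2 carries the carbonyl oxygen and is bonded to O6. The reactant thus holds a five-membered ring with three different heteroatoms. The reaction as drawn is `COCc1ccc(-[c:3]2[n:9][s:5][c:2](=O)[o:6]2)s1>>COCc1ccc([C:3]#[N+:9][S-:5])s1.O=[C:2]=[O:6]`. Two bonds break, C3-O6 and S5-C2.

As drawn, from left to right, this step is a loss of carbon dioxide from a 1,3,4-oxathiazol-2-one to a nitrile sulfide.

From these structures, the forecaster reasoned that the release of carbon dioxide would drive the step. The forecaster argued that two bonds would have to stretch before the new pi systems formed, and that the nitrile sulfide taking shape would be a high-energy dipole. Conjugation with the thienyl ring should ease the climb slightly. For the overall balance, the forecaster thought that carbon dioxide would repay part of the cost of the broken bonds. The forecaster reasoned that the fragile sulfur-nitrogen bond of the nitrile sulfide would still leave the step uphill, and that the thienyl conjugation would soften that cost slightly.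

Any number here needs a stated convention. The level is ωB97M-V/def2-TZVP//B3LYP-D3(BJ)/def2-SVP in the gas phase and the energies are given in electronic energy, unless something else is named; a barrier is counted from the reactant at its lowest located minimum. For the saddle point between these structures, the calculation gives a barrier of 41.9 kcal/mol in electronic energy above the reactant at its lowest located minimum at ωB97M-V/def2-TZVP//B3LYP-D3(BJ)/def2-SVP in the gas phase. The blind forecast of 33.0 kcal/mol for the barrier in electronic energy above the reactant at its lowest located minimum at ωB97M-V/def2-TZVP//B3LYP-D3(BJ)/def2-SVP in the gas phase was 8.9 kcal/mol too low.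

The same structures can be taken through other levels. Keeping the structures of the saddle point and of the minima on both sides as B3LYP-D3(BJ)/def2-SVP gave them, the barrier in electronic energy above the reactant at its lowest located minimum in the gas phase is 33.8 kcal/mol at B3LYP-D3(BJ)/def2-SVP, 34.6 kcal/mol at B3LYP-D3(BJ)/6-31G(d), 40.7 kcal/mol at M06-2X/def2-TZVP and 41.9 kcal/mol at ωB97M-V/def2-TZVP. Each of two comparisons can then be made against the level of the geometry. Set against B3LYP-D3(BJ)/def2-SVP, B3LYP-D3(BJ)/6-31G(d)//B3LYP-D3(BJ)/def2-SVP moves the barrier, counted from the reactant at its lowest located minimum, by 0.8 kcal/mol, which counts as about the same, both in electronic energy in the gas phase. The second comparison is of another kind. Set against B3LYP-D3(BJ)/def2-SVP, M06-2X/def2-TZVP//B3LYP-D3(BJ)/def2-SVP raises the barrier, counted from the reactant at its lowest located minimum, by 6.9 kcal/mol, both in electronic energy in the gas phase.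

The path leads on to the products. The path ends at a 17.7 kcal/mol reaction energy in electronic energy between the minima at the two ends of the path at ωB97M-V/def2-TZVP//B3LYP-D3(BJ)/def2-SVP in the gas phase. The geometry's own level gives a 7.8 kcal/mol reaction energy in electronic energy between the minima at the two ends of the path at B3LYP-D3(BJ)/def2-SVP in the gas phase. The calculation also yields a 21.3 kcal/mol reaction energy in electronic energy between the separate, relaxed molecules of the two sides at ωB97M-V/def2-TZVP//B3LYP-D3(BJ)/def2-SVP in the gas phase. The blind forecast of 6.0 kcal/mol for the reaction energy in electronic energy between the separate, relaxed molecules of the two sides at ωB97M-V/def2-TZVP//B3LYP-D3(BJ)/def2-SVP in the gas phase was 15.3 kcal/mol too low.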